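Two new bonds have to be made in `OC[C:5](/[CH:8]=[CH:2]/CCC[CH:1]=[CH2:9])=[CH2:4]>>OC[C:5]1=[CH:8][C@H:2]2CCC[C@H:1]2[CH2:9][CH2:4]1`: C2-C1 and C4-C9. No bond has to break outright. C2-C8 drops to a single bond, C5-C4 drops to a single bond, C1-C9 drops to a single bond, and C8-C5 rises to a double bond. As drawn, from left to right, this step is an intramolecular Diels-Alder reaction.

What does the reactant bring to these changes? C4, C5, C8 and C2 form a chain of four carbons with two double bonds. C5 carries the hydroxymethyl group. C1 and C9 hold the third double bond, and three methylene groups link C1 to C2.

What comes out at the other end? The product `OCC1=C[C@H]2CCC[C@H]2CC1` has a five-membered ring fused to a six-membered ring, and one double bond remains in the six-membered ring. At the saddle point the ring fusion is cis.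

That leaves the energy of this saddle point open. How high is it, from where is it counted, and how far does it move with the level of theory and the medium?

Height comes first, and a height needs a setting: the setting, unless another is named: electronic energy, ωB97M-V/def2-TZVP//B3LYP-D3(BJ)/def2-SVP, the gas phase, with a barrier measured from the reactant at its lowest located minimum. The calculation gives a 28.4 kcal/mol barrier above the reactant at its lowest located minimum, in electronic energy at ωB97M-V/def2-TZVP//B3LYP-D3(BJ)/def2-SVP in the gas phase.

Is that lowest minimum the only possible starting point? The reactant side of the path ends in a minimum of its own, and the count can begin there. The step then shows a 23.8 kcal/mol barrier above the minimum at the reactant end of the path, in electronic energy at ωB97M-V/def2-TZVP//B3LYP-D3(BJ)/def2-SVP in the gas phase.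

What do other levels make of the same geometries? The barrier in electronic energy above the reactant at its lowest located minimum in the gas phase, always with the saddle point and the minima on both sides as optimised at B3LYP-D3(BJ)/def2-SVP, comes to 22.9 kcal/mol at B3LYP-D3(BJ)/def2-SVP, 25.5 kcal/mol at M06-2X/6-31G(d), 28.7 kcal/mol at ωB97X-D/6-311+G(d,p), 27.1 kcal/mol at ωB97X-D/def2-SVP and 28.4 kcal/mol at ωB97M-V/def2-TZVP.

How far does each one stand from the level that produced the geometries? The first shift is this one: with B3LYP-D3(BJ)/def2-SVP as the reference, M06-2X/6-31G(d)//B3LYP-D3(BJ)/def2-SVP gives a barrier, counted from the reactant at its lowest located minimum, that is 2.6 kcal/mol higher, in electronic energy in the gas phase. Two shifts remain: with B3LYP-D3(BJ)/def2-SVP as the reference, ωB97X-D/def2-SVP//B3LYP-D3(BJ)/def2-SVP gives a barrier, counted from the reactant at its lowest located minimum, that is 4.2 kcal/mol higher, in electronic energy in the gas phase, and with B3LYP-D3(BJ)/def2-SVP as the reference, ωB97X-D/6-311+G(d,p)//B3LYP-D3(BJ)/def2-SVP gives a barrier, counted from the reactant at its lowest located minimum, that is 5.8 kcal/mol higher, in electronic energy in the gas phase.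

Does a continuum around the molecule move the barrier? Two of the models describe one solvent: going from the gas phase to a conductor-like polarizable continuum model of acetonitrile at B3LYP-D3(BJ)/def2-SVP, in electronic energy, moves the barrier, counted from the reactant at its lowest located minimum, by 0.4 kcal/mol: the two values count as about the same, and going from the gas phase to the SMD (solvation model based on density) continuum model of acetonitrile at B3LYP-D3(BJ)/def2-SVP, in electronic energy, moves the barrier, counted from the reactant at its lowest located minimum, by 0.2 kcal/mol: the two values count as about the same. The other two describe a second solvent: going from the gas phase to a conductor-like polarizable continuum model of toluene at B3LYP-D3(BJ)/def2-SVP, in electronic energy, moves the barrier, counted from the reactant at its lowest located minimum, by 0.3 kcal/mol: the two values count as about the same, and going from the gas phase to the SMD (solvation model based on density) continuum model of toluene at B3LYP-D3(BJ)/def2-SVP, in electronic energy, moves the barrier, counted from the reactant at its lowest located minimum, by 0.1 kcal/mol: the two values count as about the same.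

Where does the step lead? The path shows a reaction energy that comes to -39.8 kcal/mol between the minima at the two ends of the path, in electronic energy at B3LYP-D3(BJ)/def2-SVP in the gas phase. The step has a reaction energy that comes to -43.2 kcal/mol between the minima at the two ends of the path, in electronic energy at ωB97M-V/def2-TZVP//B3LYP-D3(BJ)/def2-SVP in the gas phase.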